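What do the drawn structures show, before any energy is asked for? The diene `[CH2:7]=[CH:3][C:2](=[CH2:1])C` carries a methyl group on C2, while its ends C1 and C7 are plain methylene carbons. The aldehyde `[O:5]=[CH:8]c1cccs1` has a thiophene ring on C8, next to the oxygen O5. C7-C8 forms and C1-O5 forms, which closes the ring of the product `C[C:2]1=[CH:3][CH2:7][C@H:8](c2cccs2)[O:5][CH2:1]1`. Within the diene, C3-C2 rises to a double bond while C1-C2 and C3-C7 drop to single bonds, and in the aldehyde C8-O5 drops to a single bond. At the transition state the reacting atoms form a ring of six atoms, and the approach is endo.

How hard should this be? The forecaster reasoned that a carbonyl group without an activating acid would react reluctantly with a hydrocarbon diene. It thought that the thiophene ring would stabilise the carbonyl group and that the methyl group would help the diene only slightly. The forecaster judged that joining C8 to C7 would give less polar help than the other orientation. For the reaction energy, the forecaster argued that two new single bonds should pay for the two double bonds given up. It reasoned that the strong carbonyl bond and the lost conjugation to thiophene would reduce the release.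

A number means nothing until its convention is fixed: the level is ωB97M-V/def2-TZVP//B3LYP-D3(BJ)/def2-SVP in the gas phase and the energies are given in electronic energy, unless something else is named; a barrier is counted from the separated molecules. With that settled, the saddle point has a barrier in electronic energy above the separated molecules at ωB97M-V/def2-TZVP//B3LYP-D3(BJ)/def2-SVP in the gas phase that comes to 28.4 kcal/mol. The blind forecast of 29.0 kcal/mol for the barrier in electronic energy above the separated molecules at ωB97M-V/def2-TZVP//B3LYP-D3(BJ)/def2-SVP in the gas phase lies 0.6 kcal/mol over the calculated value and counts as a hit. As to the balance between the two sides, the blind forecast of -20.0 kcal/mol for the reaction energy in electronic energy between the separate, relaxed molecules of the two sides at ωB97M-V/def2-TZVP//B3LYP-D3(BJ)/def2-SVP in the gas phase lies 3.4 kcal/mol over the calculated value.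

Which kind of energy is meant? Step by step, going from electronic energy to electronic energy with zero-point energy at B3LYP-D3(BJ)/def2-SVP in the gas phase raises the barrier, counted from the separated molecules, by 1.5 kcal/mol. Next, going from electronic energy to enthalpy at B3LYP-D3(BJ)/def2-SVP in the gas phase moves the barrier, counted from the separated molecules, by 0.8 kcal/mol, which counts as about the same. For the free energy, going from electronic energy to free energy (harmonic, 1 atm) at B3LYP-D3(BJ)/def2-SVP in the gas phase raises the barrier, counted from the separated molecules, by 14.4 kcal/mol. A different handling of the soft vibrations has its own figure: going from electronic energy to free energy (low modes after Grimme, 1 atm) at B3LYP-D3(BJ)/def2-SVP in the gas phase raises the barrier, counted from the separated molecules, by 15.3 kcal/mol. The standard state of a free energy for dissolved species is a fixed reference concentration of one mole per litre in place of a reference pressure. On that footing the calculation yields a barrier in free energy (harmonic, 1 M) above the separated molecules at ωB97M-V/def2-TZVP//B3LYP-D3(BJ)/def2-SVP in the gas phase that comes to 40.9 kcal/mol.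

From where is the count taken? The two partners can meet in a complex, and from there the climb is a barrier in electronic energy above the complex of the two partners at ωB97M-V/def2-TZVP//B3LYP-D3(BJ)/def2-SVP in the gas phase that comes to 29.3 kcal/mol.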